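Bonds to make and break, reading `C[N+:9](C)([O-:7])[CH2:2][C:8]#[C:4]c1ccc(Cl)cc1>>C[N:9](C)[O:7][C:4](c1ccc(Cl)cc1)=[C:8]=[CH2:2]`: C4-O7 forms, C2-N9 breaks. The step drawn here, read from left to right, is a [2,3] shift of propargylamine N-oxides to O-allenyl hydroxylamines.

The left side is one neutral molecule, `C[N+:9](C)([O-:7])[CH2:2][C:8]#[C:4]c1ccc(Cl)cc1`, with two formal charges on neighbouring atoms: plus on N9, minus on O7. Besides O7 and C2, N9 carries two methyl groups. C2 is a methylene carbon bonded to C8, and C8 is triple-bonded to C4, the alkyne carbon that carries the para-chlorophenyl ring. Along the chain, O7 and C4 are linked through N9, C2 and C8, which puts three atoms between them. The right side is again one neutral molecule, `[CH2:2]=[C:8]=[C:4]([O:7][N:9](C)C)c1ccc(Cl)cc1`, an isomer of the reactant. The new C4-O7 link is a single bond, and O7 stands between C4 and N9. With C2-N9 gone, N9 has three single bonds and no formal charge, and O7 has lost its formal charge too. C8-C2 rises to a double bond. C4-C8, drawn triple on the left, is drawn double on the right. C8 is the central carbon of the allene, and C2 and C4 are its two ends: C2 a bare methylene end, C4 the end with the oxygen and the ring.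

A reaction energy here is the product side's energy less the reactant side's, taken between the reactant and the product, each at its lowest located minimum; in this class one molecule becomes another; the level is B3LYP-D3(BJ)/def2-SVP in the gas phase, for geometries and harmonic frequencies too; each species counts as an ideal gas at 1 atm, 298.15 K; what is called the entropy term is minus the temperature times the change of entropy: plus where entropy is lost, minus where it is gained. This step has an electronic reaction energy of -19.4 kcal/mol; in free energy it stands at -21.1 kcal/mol: a correction of -1.7 kcal/mol. The entropy term alone comes to -0.6 kcal/mol: as many molecules leave as entered, and what changes is mostly vibration; beside the entropy term stands -1.1 kcal/mol of zero-point energy and thermal enthalpy. Leaving the class aside and counting all 17,607 computed steps in which one molecule becomes another, none larger than 26 non-hydrogen atoms, the corrections have their median at +0.1 kcal/mol; -1.6 kcal/mol to +3.1 kcal/mol holds four in five; so the rule by the count of molecules reads, for a step of no known class: its electronic reaction energy unchanged, with 3.0 kcal/mol as the margin. In this class by itself 36 steps are counted: a median correction of -1.8 kcal/mol, with four in five from -2.7 kcal/mol to -1.6 kcal/mol; this step's own correction lies inside that range. For a further step of the class: take 1.8 kcal/mol off its electronic reaction energy to obtain the one in free energy; margin 0.9 kcal/mol, and at least four in five of the counted corrections lie that near the median; such a margin covers the correction alone and says nothing of how accurate either reaction energy is. Here the rule by the count of molecules leaves -19.4 kcal/mol as it stands, and the calculation gives -21.1 kcal/mol: a gap of 1.7 kcal/mol, inside that rule's margin of 3.0 kcal/mol. With the class known, -19.4 kcal/mol less 1.8 kcal/mol comes to -21.2 kcal/mol, which leaves 0.1 kcal/mol to the computed -21.1 kcal/mol, inside the class's margin of 0.9 kcal/mol; here the class's rule comes nearer. For steps of this kind the more reliable ωB97M-V/def2-TZVP puts the electronic reaction energy about 6 kcal/mol higher than B3LYP-D3(BJ)/def2-SVP does, which would make it about -13 kcal/mol for this step.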